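`c1ccc([C:5]#[N+:7][S-:2])cc1.FC(F)(F)OC[C:8]#[CH:4]`

One group is all that separates today's two reactions: on the methylene bound to the alkyne carbon C8, the alkyne `C#CCOC(F)(F)F` carries a trifluoromethoxy group, and the alkyne `C#CCCC(=O)OC` carries a (methoxycarbonyl)methyl group. We call them the trifluoromethoxy member and the (methoxycarbonyl)methyl member. The partner in both is `[S-][N+]#Cc1ccccc1`. Here is the trifluoromethoxy member as drawn, with its atoms labelled: `c1ccc([C:5]#[N+:7][S-:2])cc1.FC(F)(F)OC[C:8]#[CH:4]>>FC(F)(F)OC[c:8]1[c:5](-c2ccccc2)[n:7][s:2][cH:4]1`.

What do you read off that drawing? In the partner, C5 carries the phenyl ring and is joined to N7, and N7 is joined to the terminal S2. In the alkyne, C4 carries the hydrogen and C8 carries the chain. Two bonds form: C5-C8 and S2-C4. The new ring has five atoms: one sulfur, one nitrogen and three carbons.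

Where does the change sit? The varied group stands on neither C8 nor C4, and the methylene lies between it and C8.

That leaves three questions for you. What happens to the barrier? How do the two transition states compare? And where in them does a difference appear?

Take the barrier. Throughout this discussion, the level is ωB97M-V/def2-TZVP//B3LYP-D3(BJ)/def2-SVP in the gas phase, the energies are given in electronic energy and a barrier is counted from the separated molecules, unless something else is named. For this pair, going from the (methoxycarbonyl)methyl member to the trifluoromethoxy member lowers the barrier in electronic energy above the separated molecules at ωB97M-V/def2-TZVP//B3LYP-D3(BJ)/def2-SVP in the gas phase by 1.8 kcal/mol, from 11.5 kcal/mol to 9.7 kcal/mol.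

Now turn to the transition states themselves. Here, by bond order is meant the Wiberg bond order in the IAO basis, by charge the IAO charge, at B3LYP-D3(BJ)/def2-SVP. How far along the path do they stand? In the calculation, the transition state is early in both members.

Next, the two new bonds. Does C5-C8, the bond at the carbon next to the methylene, keep pace with S2-C4? At the transition state of the trifluoromethoxy member, S2-C4 and C5-C8 are about equally far along, and S2-C4 and C5-C8 are about equally far along at the transition state of the (methoxycarbonyl)methyl member.

Now set the members side by side, atom by atom: the two members are about the same in the share of its change in bond order that C5-C8 has made, the share of its change in bond order that S2-C4 has made, the charge on C5 and the charge on S2, all at the transition state.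

What about the alkyne carbons? Start with C8, the carbon that takes the new bond to C5. The charge on C8 at the transition state of the trifluoromethoxy member, -0.11 e, is more negative than that at the transition state of the (methoxycarbonyl)methyl member, -0.07 e.

And what of C4, the carbon that takes the new bond to S2? The charge on C4 at the transition state of the (methoxycarbonyl)methyl member, -0.22 e, is more negative than that at the transition state of the trifluoromethoxy member, -0.18 e.

Where does each step end? Both members finish at the five-membered ring, and the reaction energy in electronic energy between the separate, relaxed molecules of the two sides at ωB97M-V/def2-TZVP//B3LYP-D3(BJ)/def2-SVP in the gas phase for the (methoxycarbonyl)methyl member, -84.6 kcal/mol, is higher than that for the trifluoromethoxy member, -88.9 kcal/mol.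

Finally, return to the barriers, where the barrier in electronic energy above the separated molecules at B3LYP-D3(BJ)/def2-SVP in the gas phase for the trifluoromethoxy member, 6.1 kcal/mol, is lower than that for the (methoxycarbonyl)methyl member, 7.3 kcal/mol.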